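`[CoH:6]<-1(<-[C-]#[O+])(<-[CH2:2]=[CH:1]1CNC1C(=O)C=C(NCC=C)C(=O)C=1)(<-[C-:5]#[O+])<-[P:4](c1ccccc1)(c1ccccc1)c1ccccc1`

The organic partner is a quinone ring carrying allylamino groups, and one allyl arm holds its alkene C1-C2 side-on on Co6 of a cobalt hydride complex. An amino link ties that arm to the quinone ring. Here is the catalytic step:

`[CoH:6]<-1(<-[C-]#[O+])(<-[CH2:2]=[CH:1]1CNC1C(=O)C=C(NCC=C)C(=O)C=1)(<-[C-:5]#[O+])<-[P:4](c1ccccc1)(c1ccccc1)c1ccccc1>>[Co:6]([CH2:2][CH2:1]CNC1=CC(=O)C(NCC=C)=CC1=O)(<-[P:4](c1ccccc1)(c1ccccc1)c1ccccc1)(<-[C-:5]#[O+])<-[C-]#[O+]`

In kind, the step is an insertion of an alkene into a cobalt-hydrogen bond that gives the linear alkyl. C1-H6 forms, and Co6-H6 and Co6-C1 pass into an agostic contact. A neural network potential named OrbMol v2 supplied the coordinates and energies; OrbMol v2 was fitted to ωB97M-V/def2-TZVPD, and a small network taught at this level on like steps corrected geometries and energies alike. In the starting complex Co6 carries triphenylphosphine and two carbon monoxide ligands. At the start the alkene is already lined up with the bond from Co6 to H6. On Co6, P4 starts opposite H6, and at the end it still stands opposite H6.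

The forecaster was given the drawing, the kind of step, the method and a note on the starting form, but no number. The forecaster judged the starting complex a crowded, electron-saturated hydride, and it reasoned that the phosphine enriched the hydride in electrons and loosened its hold on the metal, which helped it migrate. It also reasoned that the carbonyls drew electron density away and kept the alkene ready to accept the hydrogen, and it expected little reorganisation and a modest barrier. It judged that H6 went to the internal carbon C1 while C2 stayed on the metal, placing cobalt at the less hindered end at a small penalty for delivering hydrogen to the substituted carbon. It expected the quinone arm, being remote, to add only a slight electronic effect and perhaps weak dispersion contacts. It reasoned that the product was an alkyl with an open site, partly filled by an agostic contact from a new carbon-hydrogen bond, and that the bonds gained barely outweighed the lost alkene hold, metal-hydrogen bond and saturation, leaving the step only slightly downhill. At the saddle point it expected the hydrogen to stay closely tied to the metal, with Co6-H6 only a little stretched and C1-H6 still long.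

Counting starts at the first minimum, in gas-phase electronic energy. The path crosses a saddle point 1.4 kcal/mol above the start. The barrier belongs to a single starting conformer. For the barrier the forecast came to 10.0 kcal/mol, 8.6 kcal/mol too high. Counted from the start, the final form is 2.2 kcal/mol lower, which leaves a return barrier of 3.6 kcal/mol. The guess for the end minus the start, -3.0 kcal/mol, ended up 0.8 kcal/mol too low. One barrier of the step, forward or back, is near the method's error. The electronic energies hold no zero-point energy, and a hydrogen moves in this step.

Now for the moving hydrogen. C1-H6 is 1.65 Å at the saddle and 1.23 Å in the second minimum. On C1-H6 in the transition state the forecaster offered 1.70 Å, which is 0.05 Å too long. At the saddle point Co6-H6 stands at 1.49 Å; it is 1.47 Å in the first minimum and 1.63 Å in the second minimum. For Co6-H6 at the saddle the guess stood at 1.52 Å, 0.03 Å too long. The angle Co6-H6-C1 measures 85° at the transition state. At the end H6 and C1 are held by Co6 in an agostic contact, which the drawing leaves out.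

Next come the alkene carbons and their hold on cobalt. Co6-C1 goes from 2.20 Å through 2.13 Å at the saddle to 2.14 Å. Co6-C2 is 2.08 Å in the transition state and 1.98 Å in the second minimum. C1-C2 passes from 1.36 Å through 1.40 Å at the transition state to 1.47 Å.

The ligands on the metal complete the picture. At the saddle point Co6-P4 comes to 2.17 Å; it is 2.20 Å in the first minimum and 2.14 Å in the second minimum. Co6-C5 is 1.76 Å in the first minimum, 1.78 Å at the saddle and 1.82 Å in the second minimum.

Keep these points in mind when you reuse this step. All three points were treated as singlets. Forms with the ligands rearranged were not computed. No other reactive group of the molecule was tested. The calculation did not choose which carbon ends on cobalt; the drawing set it.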